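Look at the bonds that have to be made and broken in `C[C:6](=O)[N:4](C)N[C:5](N)=[O:1]>>C[C:6](=O)[O:1][C:5]1(N)N[N:4]1C`: N4-C5 and C6-O1 have to form, and N4-C6 has to break. Steps of two public data sets, computed anew, with the same pattern of forming, breaking and order-changing bonds between the same elements make up its class.

What is the molecule you start from? Read it from the left. A methyl group sits on C6, which also carries a doubly bonded oxygen, so C6 is the carbon of an acetyl group. That acetyl group is attached to N4. What else does N4 carry? A methyl group and a second nitrogen, which bears one hydrogen. That second nitrogen leads on to C5, which is double-bonded to O1 and carries an amino group. You are looking at an open chain with no ring and no formal charge on any atom.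

Which oxygen takes part? It is O1, the one on C5. The oxygen of the acetyl group stays doubly bonded to C6 on both sides of the arrow, and the nitrogen-nitrogen bond stands in both structures. At the saddle point, N4, C5, O1 and C6 form a ring of four atoms.

And what is new in the product? C5-O1 drops to a single bond, and O1 now bears the acetyl group, which makes an ester. The new ring has three members: C5, N4 and the second nitrogen. C5 now bears O1, the amino group and its two ring nitrogens, all by single bonds, while N4 keeps its methyl group.

On geometries from B3LYP-D3(BJ)/def2-SVP throughout: electronic energies in the gas phase, with barriers from the minimum at the reactant end of the path. 70.7 kcal/mol at B3LYP/def2-SVP, 70.6 kcal/mol at B3LYP-D3(BJ)/def2-SVP: this step's barrier moves by -0.1 kcal/mol between the two. Among the 96 steps of its class computed alike the median move is -0.3 kcal/mol; between -1.0 kcal/mol and +0.2 kcal/mol lie eight of ten: this step lies inside that span. Between B3LYP/def2-SVP and B3LYP-D3(BJ)/def2-SVP the class's median move is small, -0.3 kcal/mol: on a next step of this class computed alike it is the allowance that counts: 0.7 kcal/mol around the barrier at B3LYP/def2-SVP with the median added, as in eight of ten or more of these steps. For this step too the sum came within the allowance: 70.4 kcal/mol, 0.2 kcal/mol from its barrier at B3LYP-D3(BJ)/def2-SVP; with nothing added the two barriers lie 0.1 kcal/mol apart; this step is itself among the 96 steps counted.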